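Which bonds change in `C/[N:4]=[C:2](\c1ccc(C2CC2)cc1)[N:6]=[N+:3]=[N-:7]>>C[n:4]1[c:2](-c2ccc(C3CC3)cc2)[n:6][n:3][n:7]1`, and how far along its path does the saddle point of this step lie?

N4-N7 is the bond that has to be made, between two atoms that start apart. No pair of atoms joined on the left comes apart on the right: C2-N6 gains double-bond character, N4-C2 and N6-N3 each drop to a single bond, and N3 and N7 stay joined in both structures.

The step drawn here, read from left to right, is an azide-tetrazole ring closure.

Take the left-hand structure atom by atom. The reactant is an imidoyl azide. N4 carries a methyl group and is double-bonded to C2, so its two neighbours are the methyl carbon and C2. C2 carries two further groups: an aryl group and the azide chain, which is attached through N6. The aryl group is a phenyl ring, bonded to C2 through one ring carbon, with a cyclopropyl group at the para position. The azide chain runs from N6 through N3 to N7, with a formal positive charge on N3 and a formal negative charge on N7. N7 is the end of that chain, and N3 is its one neighbour.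

Now read the right-hand structure the same way. N7 has two neighbours here, N3 and N4. The sequence N4, C2, N6, N3, N7 has closed on itself through the new N4-N7 bond, and the formal charges on N3 and N7 are gone.

The product is a tetrazole. Its ring is five-membered, with four nitrogen atoms and one carbon atom.

The methyl group stays on N4, so one end of the new bond bears that group. The aryl group stays on C2, the one carbon of the ring, and C2 lies next to N4 on one side and N6 on the other. N6, N3 and N7 bear no substituent in the product. The bond from N4 to the methyl carbon and the bond from C2 to the aryl group are drawn single on both sides of the arrow.

A bond's progress is the share made of its change in Wiberg bond order from end to end of the path; the energies, electronic, in the gas phase, at B3LYP-D3(BJ)/def2-SVP, count from the minimum at the reactant end of the path. 12.9 kcal/mol up to the saddle point, -18.3 kcal/mol from end to end of the path. At the saddle point N4-N7 measures 2.20 Å (bond order 0.31). The 382 steps of its class, computed alike, have a median of 36% for how far the forming bond has come at the saddle point, and eight of ten lie between 23% and 39%; here it is 23%: this step lies at the lower edge of that span, within a point of its end. Halved at the median of their reaction energies, +0.9 kcal/mol, these steps show a median of 25% at the saddle points of the half with the lower reaction energies and of 38% in the other half: in this class the bonds have come less far at the saddle points of the steps with the lower reaction energies; this step is of the half with the lower reaction energies. Three classes computed alike, in the order of their median reaction energies, each with that median and with the median of how far the bonds have come at its saddle points: a diimide reduction of an alkyne, 67 steps: -89.5 kcal/mol, 15%; a [2+2] cycloaddition of two ketenes to a 4-alkylidene beta-lactone (the diketene type), 251 steps: -30.8 kcal/mol, 33%; this step's class, 382 steps: +0.9 kcal/mol, 36%. A next step of this step's class has 13 points to allow for around the class's median: eight of ten or more of its steps keep within that; less far the lower that next step's reaction energy. At the more reliable ωB97M-V/def2-TZVP the median reaction energy for this step's class would be about -5 kcal/mol in place of +0.9 kcal/mol, so over half of the steps counted for it are downhill, not uphill.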